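Start with what sits on the reacting atoms in `C[C:1](C)=[C:5]=O.C[C:4]#[C:3]Br>>C[C:1]1(C)[C:5](=O)[C:3](Br)=[C:4]1C`. C1 carries two methyl groups, and C5 carries the oxygen. On the other molecule, C3 carries the bromine and C4 carries a methyl group. C1-C4 and C5-C3 are the new bonds. The product holds a four-membered ring with the carbonyl group in it. The step drawn here, read from left to right, is a [2+2] cycloaddition of a ketene with an alkyne to a cyclobutenone.

What would you guess for the climb, looking only at these structures? The forecaster reasoned that a triple bond should be stiffer than a double bond. It thought that the in-plane orbitals of the alkyne would align less well. The forecaster expected a climb above that of a comparable ketene and alkene pair.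

And the end of the path? The forecaster reasoned that trading the two pi bonds for two new bonds should pay strongly. It argued that the four-membered ring should take back part of that gain. The forecaster expected a clear release of energy, and it thought that the weaker alkyne pi bond and the conjugated product should add to it.

Now turn to the calculation. What do you mean by the barrier? You need a convention first. Unless something else is named, an energy here is an electronic energy at ωB97M-V/def2-TZVP on geometries from B3LYP-D3(BJ)/def2-SVP in the gas phase, and a barrier is counted from the separated molecules. The calculation finds a barrier of 25.5 kcal/mol in electronic energy above the separated molecules at ωB97M-V/def2-TZVP//B3LYP-D3(BJ)/def2-SVP in the gas phase. On the height of this climb, the blind forecast of 28.0 kcal/mol for the barrier in electronic energy above the separated molecules at ωB97M-V/def2-TZVP//B3LYP-D3(BJ)/def2-SVP in the gas phase lies 2.5 kcal/mol over the calculated value.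

Where else can you start? The two partners form a complex at the reactant end of the path. That start gives a barrier of 29.0 kcal/mol in electronic energy above the complex of the two partners at ωB97M-V/def2-TZVP//B3LYP-D3(BJ)/def2-SVP in the gas phase.

Does the number depend on the level? Keep the geometries and change only the energy calculation. On the geometries optimised at B3LYP-D3(BJ)/def2-SVP, the saddle point's and those of the minima on both sides, the barrier in electronic energy above the separated molecules in the gas phase comes to 19.3 kcal/mol at B3LYP-D3(BJ)/def2-SVP, 16.9 kcal/mol at B3LYP-D3(BJ)/6-31G(d), 23.4 kcal/mol at M06-2X/6-31G(d), 18.7 kcal/mol at PBE0-D3(BJ)/def2-TZVP and 25.5 kcal/mol at ωB97M-V/def2-TZVP. Now measure each change against the geometry's own level. Start with one change: in electronic energy in the gas phase, the change from B3LYP-D3(BJ)/def2-SVP to B3LYP-D3(BJ)/6-31G(d)//B3LYP-D3(BJ)/def2-SVP lowers the barrier, counted from the separated molecules, by 2.4 kcal/mol. Next, in electronic energy in the gas phase, the change from B3LYP-D3(BJ)/def2-SVP to M06-2X/6-31G(d)//B3LYP-D3(BJ)/def2-SVP raises the barrier, counted from the separated molecules, by 4.1 kcal/mol. Then, in electronic energy in the gas phase, the change from B3LYP-D3(BJ)/def2-SVP to PBE0-D3(BJ)/def2-TZVP//B3LYP-D3(BJ)/def2-SVP moves the barrier, counted from the separated molecules, by 0.6 kcal/mol, which counts as about the same.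

Where does the step lead? The step has a reaction energy in electronic energy between the minima at the two ends of the path at B3LYP-D3(BJ)/def2-SVP in the gas phase that comes to -48.8 kcal/mol. It also has a reaction energy in electronic energy between the minima at the two ends of the path at ωB97M-V/def2-TZVP//B3LYP-D3(BJ)/def2-SVP in the gas phase that comes to -48.6 kcal/mol. You can also read a reaction energy in electronic energy between the separate, relaxed molecules of the two sides at ωB97M-V/def2-TZVP//B3LYP-D3(BJ)/def2-SVP in the gas phase that comes to -52.1 kcal/mol. The blind forecast of -40.0 kcal/mol for the reaction energy in electronic energy between the separate, relaxed molecules of the two sides at ωB97M-V/def2-TZVP//B3LYP-D3(BJ)/def2-SVP in the gas phase lies 12.1 kcal/mol over the calculated value.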